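`C[C:5](C)=[CH2:8].N#C[CH:4](N)[NH2:6]`

The ring of atoms in which the bonds change has six members at the saddle point, C4, H4, C5, C8, H6 and N6, in the reaction `C[C:5](C)=[CH2:8].N#C[CH:4](N)[NH2:6]>>[H]/[N:6]=[C:4](/N)C#N.C[CH:5](C)[CH3:8]`. The class of this step gathers steps that start from two molecules, drawn from a public data set and recomputed at one level, in each of which, as here, two carbon-hydrogen bonds form, a carbon-hydrogen bond breaks, a hydrogen-nitrogen bond breaks, a carbon-nitrogen single bond becomes a double bond and a carbon-carbon double bond becomes a single bond. Of a structure only the changing bonds, and which of them have an atom in common, decide on membership; 10 non-hydrogen atoms is the largest member's size.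

One partner is the alkene `[CH2:8]=[C:5](C)C`, in which C5 bears two methyl groups and is joined by a double bond to C8, a terminal methylene carbon. The other partner is diaminoacetonitrile, `N#C[CH:4](N)[NH2:6]`. Its C4 carries a cyano group, two amino groups and one hydrogen, H4. N6 is the nitrogen of one of these amino groups, and it carries H6 among its two hydrogens. The two hydrogens that react therefore stand on neighbouring atoms, C4 and N6, and they are taken up by the two carbons of the alkene double bond. The H4-C4 bond breaks and the C5-H4 bond forms, placing H4 on C5. The H6-N6 bond breaks and the C8-H6 bond forms, placing H6 on C8. The C4-N6 bond rises to a double bond, and the C5-C8 bond drops to a single bond. The new double bond gives `[H]/[N:6]=[C:4](/N)C#N`, in which N6 now bears one hydrogen and C4 bears no hydrogen. The new carbon-hydrogen bonds give the alkane `C[CH:5](C)[CH3:8]`, in which C5 now bears the former H4 and C8 is a methyl carbon.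

Both barriers count from the separated molecules, at B3LYP-D3(BJ)/def2-SVP, with geometries and harmonic frequencies of that level, as ideal gases at 298.15 K and 1 atm each; in this class two molecules meet at the saddle point. The Gibbs free energy of activation is the electronic barrier plus the changes in zero-point energy and thermal enthalpy, plus the entropy term, which is minus the temperature times the change in entropy. This step's barrier goes from 29.9 kcal/mol in electronic energy to 38.8 kcal/mol in free energy: by +8.9 kcal/mol. At the saddle point the two partners travel and tumble as one body; the free motion that is lost shows in the entropy term, +12.6 kcal/mol by itself. In the 51 steps counted for this class the median correction is +8.4 kcal/mol, four in five from +7.5 kcal/mol to +9.2 kcal/mol; this step's correction lies inside that range. The rule to carry over: electronic barrier plus 8.4 kcal/mol gives the barrier in free energy, within 0.9 kcal/mol for at least four in five counted steps. 29.9 kcal/mol plus 8.4 kcal/mol makes 38.3 kcal/mol; computed: 38.8 kcal/mol; the gap, 0.5 kcal/mol, lies inside the margin. On the same geometries the more reliable ωB97M-V/def2-TZVP gives this step an electronic barrier of 43.1 kcal/mol.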